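The drawing to read, with an eye on what sits at each reacting atom, is `CC(=O)[N-:7][N+:8](C)=[CH2:9].CC(=O)O[CH:3]=[CH2:1]>>CC(=O)O[C@@H:3]1[CH2:9][N:8](C)[N:7](C(C)=O)[CH2:1]1`. As drawn, from left to right, this step is a 1,3-dipolar cycloaddition of an azomethine imine to an alkene. On the left stands a three-atom chain with formal charges on its two nitrogens. N7 carries the negative charge and an acetyl group. N8, its neighbour, carries the positive charge and a methyl group, and it is double-bonded to C9, a methylene end. The partner is vinyl acetate: C3 bears the acetoxy group through oxygen, along with one hydrogen, and C1 is a methylene end. The two ends of the chain join the two alkene carbons: C9-C3 forms and N7-C1 forms. C9-N8 drops to a single bond, and C3-C1 drops to a single bond. The product is uncharged and has a new five-membered ring of three carbons and two adjacent nitrogens, with the acetoxy group on ring carbon C3 and the acetyl group on ring nitrogen N7. Counted from the separated molecules: electronic energies, gas phase, geometries from B3LYP-D3(BJ)/def2-SVP throughout. The path computed for this step runs through the exo saddle point. -0.1 kcal/mol: by so much this step's barrier moves from M06-2X/def2-TZVP, 12.9 kcal/mol, to ωB97M-V/def2-TZVP, 12.8 kcal/mol. For that change the class's median is -0.2 kcal/mol over 97 steps computed alike; eight of ten lie between -0.7 kcal/mol and +0.1 kcal/mol; this step lies inside that span. In the median the class hardly moves, by -0.2 kcal/mol: what matters is the allowance; for a next step computed alike expect the barrier at ωB97M-V/def2-TZVP within 0.5 kcal/mol of its barrier at M06-2X/def2-TZVP plus the class's median: it held in eight of ten or more of these steps. Taken as it is, this step's barrier at M06-2X/def2-TZVP misses the one at ωB97M-V/def2-TZVP by 0.1 kcal/mol; adding the median gives 12.7 kcal/mol and leaves 0.1 kcal/mol: within the allowance. This step is itself among the 97 steps counted.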